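`O=c1o[c:8](C(F)(F)F)[cH:5][cH:4][cH:3]1.FC(F)(F)[C:9]#[CH:2]>>O=C1O[C@:8]2(C(F)(F)F)[CH:5]=[CH:4][C@H:3]1[C:9](C(F)(F)F)=[CH:2]2`

`C[c:8]1oc(=O)[cH:3][cH:4][cH:5]1.FC(F)(F)[C:9]#[CH:2]>>C[C@:8]12OC(=O)[C@H:3]([CH:4]=[CH:5]1)[C:9](C(F)(F)F)=[CH:2]2`

One class holds both reactions shown: taken from left to right as drawn, either one is a Diels-Alder reaction of a 2-pyrone with an alkyne.

Both the trifluoromethyl member and the methyl member have the same alkyne on the left-hand side, with a hydrogen on C2 and a trifluoromethyl group on C9. In both, the partner of that alkyne is a pyrone ring. In ring order, this ring holds the carbonyl carbon, C3, C4, C5, C8 and the ring oxygen, and it is drawn with double bonds at C3-C4 and C5-C8. The right-hand side of each reaction is a single molecule, a bridged bicycle with C3 and C8 as its bridgeheads. Three bridges of two atoms each join them: C4 and C5, C9 and C2, and the carbonyl carbon with the ring oxygen. The right-hand side has two bonds that the left-hand side lacks, C3-C9 and C8-C2. No link between two atoms is gone. The triple bond C9-C2 drops to a double bond, C3-C4 and C5-C8 each drop to a single bond, and C4-C5 rises to a double bond. The one group that is changed is on C8: a trifluoromethyl group in the trifluoromethyl member, a methyl group in the methyl member. It stands on C8 on both sides, directly on an atom that gains a new bond, and across the ring from C3, the other such atom.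

Structures are not part of the comparison: reactants and products are those optimised at B3LYP-D3(BJ)/def2-SVP for both levels; the reaction energies compared are electronic ones, for the gas phase; lower means more negative or less positive, and a lower member is named only where the two differ by more than 1.0 kcal/mol; both reaction energies are defined alike: the difference between the separate, relaxed molecules of the two sides, with the left-hand side subtracted.

The reaction energies at B3LYP/def2-SVP are -36.4 kcal/mol (the trifluoromethyl member) and -33.6 kcal/mol (the methyl member), so that the trifluoromethyl member lies 2.8 kcal/mol lower.

At B3LYP-D3(BJ)/def2-SVP the reaction energy of the trifluoromethyl member is -45.1 kcal/mol and that of the methyl member -42.1 kcal/mol: the trifluoromethyl member is lower in reaction energy by 3.0 kcal/mol.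

The difference, the methyl member's reaction energy less the trifluoromethyl member's, is itself a reaction energy: that of a formal exchange, the methyl member's reaction run forwards and the trifluoromethyl member's run backwards.

The trifluoromethyl member's reaction energy shifts by -8.7 kcal/mol between B3LYP/def2-SVP and B3LYP-D3(BJ)/def2-SVP; the methyl member's shifts by -8.5 kcal/mol; the difference between the two changes by 0.2 kcal/mol, from +2.8 kcal/mol to +3.0 kcal/mol.

For this class the count runs over 533 pairs, which draw on 315 reactions: signs aside, the median is 8.9 kcal/mol for a reaction energy's shift and 1.1 kcal/mol for a difference's change, and 2.3 kcal/mol bounds the change in eight pairs out of ten; a lower member is named at B3LYP/def2-SVP in 419 pairs; at B3LYP-D3(BJ)/def2-SVP that member stays lower in 364, gives way in 4, and the call is too close in 51; that count includes this pair.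

If a further pair from the class is to be judged, estimate the difference at B3LYP-D3(BJ)/def2-SVP by the one at B3LYP/def2-SVP; eight times out of ten the two lie within 2.3 kcal/mol; in 364 of the 419 ranked pairs the lower member stays the same; for a single reaction energy the median shift is 8.9 kcal/mol, two times the difference's 1.1 kcal/mol or more; agreement between the two settings is counted; the accuracy of either level is a separate matter.

Carried over unchanged, this pair's difference would be off by 0.2 kcal/mol, within the 2.3 kcal/mol allowed; at B3LYP/def2-SVP as at B3LYP-D3(BJ)/def2-SVP, the lower reaction energy belongs to the trifluoromethyl member.

How often such an estimate holds was counted on some computed cases of the class; for further cases it may hold less often.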